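As drawn, the reactant `[H]/N=C(/N)[N:1]([NH2:5])[CH:2](N)[NH2:7]` is built around one nitrogen, N1, which carries three groups. One is an amidine carbon bearing an imine nitrogen and an amino group. The second is the amino nitrogen N5, which holds H5. The third is the carbon C2, which bears one hydrogen and two amino groups, one of them N7. The products are `[H]/N=C(N)\[N+:1](=[N:5]/[H])[CH-:2]N` and ammonia, `[NH3:7]`. Three changes can be read off the drawings: N7-H5 forms, C2-N7 breaks, and N5-H5 breaks. In the drawn product N1 carries a formal positive charge and a double bond to N5, and C2 carries a formal negative charge. The reacting atoms N5, N1, C2, N7 and H5 close a ring of five atoms in the transition state.

From the structures alone, the forecaster reasoned that a hydrogen shift across so small a ring would be costly. It reasoned further that a charge-separated product beside free ammonia should lie above the neutral reactant, so the transition state was expected to come late. On timing, the forecaster argued that N7 would be a poor leaving group until the hydrogen was on its way to it, and it expected the bond from N5 to H5 to give way ahead of the making of the bond from N7 to H5. The forecaster pictured the cleavage at carbon following in the same descent, so that a single stage without a hidden intermediate was expected. The forecaster inferred the height of the barrier from the cost of the ring and the cost of the product.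

Two conventions are needed for the walk along the path. On energies, what follows is electronic energy at B3LYP-D3(BJ)/def2-SVP in the gas phase wherever nothing else is named, with each barrier counted from the minimum at the reactant end of the path. On bonding, by bond order is meant the Wiberg bond order in the IAO basis.

The place to look on the reactant side is H5 between its two nitrogens, and the distance from C2 to the departing amino group: 25% into the stretch of the path in which the bonds change, the electronic energy at B3LYP-D3(BJ)/def2-SVP in the gas phase stands at 23.5 kcal/mol above the minimum at the reactant end of the path; N7-H5 is 1.73 Å long (bond order 0.13), C2-N7 is 1.78 Å long (0.78), N5-H5 is 1.05 Å long (0.79).

What matters next is the top of the profile. The calculation gives a 47.0 kcal/mol barrier in electronic energy above the minimum at the reactant end of the path at B3LYP-D3(BJ)/def2-SVP in the gas phase. On the same geometries a second functional with a bigger basis gives a 51.1 kcal/mol barrier in electronic energy above the minimum at the reactant end of the path at ωB97M-V/def2-TZVP//B3LYP-D3(BJ)/def2-SVP in the gas phase. On the height, the blind forecast of 43.0 kcal/mol for the barrier in electronic energy above the minimum at the reactant end of the path at B3LYP-D3(BJ)/def2-SVP in the gas phase came out 4.0 kcal/mol too low. As to where the summit stands, the transition state lies at 49% of the stretch of the path in which the bonds change. On its character, the blind forecast that the transition state would be late holds: judged by how far the bond changes have come, the transition state is late.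

The two bonds to H5 can be asked about as a pair. According to the calculation, N7-H5 is half changed at 43% of the stretch of the path in which the bonds change, and N5-H5 is half changed at 43% of that stretch. On the sequence, the blind forecast that N5-H5 would change before N7-H5 along the path does not hold: along the path N7-H5 and N5-H5 change together. For the bond at carbon the calculation says only that C2-N7 is half changed at 47% of the stretch of the path in which the bonds change.

What remains is the number of stages in the profile. On that count, the blind forecast that the path would run in one stage holds: the path runs in one stage.

At the product end the thing to inspect is how ammonia stands relative to C2 and to N5: 98% into the stretch of the path in which the bonds change, the electronic energy at B3LYP-D3(BJ)/def2-SVP in the gas phase stands at 29.3 kcal/mol above the minimum at the reactant end of the path; N7-H5 is 1.04 Å long (bond order 0.85), C2-N7 is 2.52 Å long (0.04), N5-H5 is 1.99 Å long (0.09).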